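The reacting atoms sit in a bicycle, `COC(=O)[C@@]1(CO)C[C@:9]2(C)[N:2]=[CH:4][C@H:8]1[N:5]=[N:6]2`. C9 is a bridgehead carbon that carries a methyl group and is bonded to N2, to N6 and to a methylene group. C8, the other bridgehead, carries a hydrogen and is bonded to C4, to N5 and to a ring carbon that holds a methyl ester group and a hydroxymethyl group. Three bridges of two atoms each join C9 and C8: N6 and N5, linked by a double bond; N2 and C4, linked by a double bond; and the methylene carbon with the substituted ring carbon.

What leaves, and what stays? The step as drawn is `COC(=O)[C@@]1(CO)C[C@:9]2(C)[N:2]=[CH:4][C@H:8]1[N:5]=[N:6]2>>COC(=O)[C@@]1(CO)C[C:9](C)=[N:2][CH:4]=[CH:8]1.[N:5]#[N:6]`. As drawn, from left to right, this step is a retro-Diels-Alder loss of dinitrogen from the bicyclic adduct of an azine and an alkene. C9-N6 breaks and N5-C8 breaks, and N5 and N6 leave as dinitrogen, with N6-N5 now a triple bond. The ring that stays has six atoms. In it, C9-N2 rises to a double bond, C8-C4 rises to a double bond, and C4-N2 drops to a single bond.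

How high is the barrier to this loss, and how far does its value differ from level to level? The saddle point and the minima on both sides were optimised at B3LYP-D3(BJ)/def2-SVP in gas phase. Every other level here is a single point on those structures. Energies are given in electronic energy at B3LYP-D3(BJ)/def2-SVP in the gas phase, unless something else is named, and a barrier is counted from the reactant at its lowest located minimum.

What does each single point do to the barrier? Begin with the change of basis set alone: going from B3LYP-D3(BJ)/def2-SVP to B3LYP-D3(BJ)/def2-TZVP//B3LYP-D3(BJ)/def2-SVP, in electronic energy in the gas phase, lowers the barrier, counted from the reactant at its lowest located minimum, by 1.8 kcal/mol. Next comes a second functional, on two basis sets. Going from B3LYP-D3(BJ)/def2-SVP to M06-2X/6-31G(d)//B3LYP-D3(BJ)/def2-SVP, in electronic energy in the gas phase, raises the barrier, counted from the reactant at its lowest located minimum, by 2.5 kcal/mol. Going from B3LYP-D3(BJ)/def2-SVP to M06-2X/def2-TZVP//B3LYP-D3(BJ)/def2-SVP, in electronic energy in the gas phase, raises the barrier, counted from the reactant at its lowest located minimum, by 1.3 kcal/mol. Two further functionals close the series, each on its own basis set. Going from B3LYP-D3(BJ)/def2-SVP to ωB97M-V/def2-TZVP//B3LYP-D3(BJ)/def2-SVP, in electronic energy in the gas phase, raises the barrier, counted from the reactant at its lowest located minimum, by 2.8 kcal/mol. Going from B3LYP-D3(BJ)/def2-SVP to ωB97X-D/6-311+G(d,p)//B3LYP-D3(BJ)/def2-SVP, in electronic energy in the gas phase, raises the barrier, counted from the reactant at its lowest located minimum, by 3.5 kcal/mol.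

With the shifts told, what are the barriers themselves? With the saddle point and the minima on both sides kept as optimised at B3LYP-D3(BJ)/def2-SVP, the barrier in electronic energy above the reactant at its lowest located minimum in the gas phase comes to 8.9 kcal/mol at B3LYP-D3(BJ)/def2-SVP, 7.1 kcal/mol at B3LYP-D3(BJ)/def2-TZVP, 11.3 kcal/mol at M06-2X/6-31G(d), 10.2 kcal/mol at M06-2X/def2-TZVP, 11.7 kcal/mol at ωB97M-V/def2-TZVP and 12.4 kcal/mol at ωB97X-D/6-311+G(d,p).

One question remains: how do the two sides of the step stand to each other in energy, with `COC(=O)[C@]1(CO)C=CN=C(C)C1` and `N#N` apart? Taken in the same order of levels, the step has a reaction energy in electronic energy between the separate, relaxed molecules of the two sides at B3LYP-D3(BJ)/def2-SVP in the gas phase that comes to -32.8 kcal/mol. With the basis set changed, it has a reaction energy in electronic energy between the separate, relaxed molecules of the two sides at B3LYP-D3(BJ)/def2-TZVP//B3LYP-D3(BJ)/def2-SVP in the gas phase that comes to -39.3 kcal/mol. The second functional brings a reaction energy in electronic energy between the separate, relaxed molecules of the two sides at M06-2X/6-31G(d)//B3LYP-D3(BJ)/def2-SVP in the gas phase that comes to -32.0 kcal/mol. On its other basis set stands a reaction energy in electronic energy between the separate, relaxed molecules of the two sides at M06-2X/def2-TZVP//B3LYP-D3(BJ)/def2-SVP in the gas phase that comes to -38.6 kcal/mol. Then comes a reaction energy in electronic energy between the separate, relaxed molecules of the two sides at ωB97M-V/def2-TZVP//B3LYP-D3(BJ)/def2-SVP in the gas phase that comes to -36.1 kcal/mol. The series closes with a reaction energy in electronic energy between the separate, relaxed molecules of the two sides at ωB97X-D/6-311+G(d,p)//B3LYP-D3(BJ)/def2-SVP in the gas phase that comes to -35.2 kcal/mol.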